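`C[C:3](C(=[OH+])/[CH:7]=[CH:9]/Cl)=[CH2:5]`

Exam question: for the cation drawn below, which bonds change on the way to the ring, where does the transition state lie on the path, and how high is the barrier?

Answer. In the reactant, C3 carries a methyl group and is double-bonded to the methylene end, C5. C3 is also bonded to a carbon that bears the oxygen, and this oxygen holds a hydrogen and the formal positive charge. On its other side the oxygen-bearing carbon is bonded to C7, C7 is double-bonded to C9, and C9 carries the chlorine. C5 and C9 therefore stand at the two outer ends of a chain of five carbons: C5, C3, the oxygen-bearing carbon, C7 and C9.

The reaction as drawn is `C[C:3](C(=[OH+])/[CH:7]=[CH:9]/Cl)=[CH2:5]>>C[C+:3]1C(O)=[CH:7][C@H:9](Cl)[CH2:5]1`.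

The step drawn here, read from left to right, is a Nazarov cyclisation.

C5-C9 is the new bond, and no bond is drawn as breaking. The product holds a five-membered ring. C5-C3 drops to a single bond, and C7-C9 drops to a single bond. In the product the oxygen is a neutral hydroxyl group, its carbon is double-bonded to C7, and the formal positive charge stands on C3, which keeps its methyl group. C9 keeps its chlorine, and C5 is now a ring methylene.

That settles what the drawings can say, and the path itself comes next, from the reactant end onward. By bond order is meant the Wiberg bond order in the IAO basis, by charge the IAO charge. Barriers are counted from the minimum at the reactant end of the path; unless something else is named they are given in electronic energy, in the gas phase, at B3LYP-D3(BJ)/def2-SVP.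

Start with C5 and C9, the two atoms of the new bond: at 3% of the stretch of the path in which the bonds change the electronic energy at B3LYP-D3(BJ)/def2-SVP in the gas phase is 7.0 kcal/mol above the minimum at the reactant end of the path, with C5-C9 at 2.66 Å (bond order 0.09).

Where does the transition state lie? The transition state comes at 51% of the stretch of the path in which the bonds change.

How high is it? The calculation gives a 15.6 kcal/mol barrier in electronic energy above the minimum at the reactant end of the path at B3LYP-D3(BJ)/def2-SVP in the gas phase, set beside a 15.3 kcal/mol barrier in electronic energy above the minimum at the reactant end of the path at ωB97M-V/def2-TZVP//B3LYP-D3(BJ)/def2-SVP in the gas phase.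

How far has the bond change come at that saddle point? Judged by how far the bond change has come at the transition state, 42% (under 40% early, over 60% late), the transition state is central; the per cent of the stretch says where it lies on the way, which is another measure.

Where on the path is the new bond half made? C5-C9 is half changed at 55% of the stretch of the path in which the bonds change.

The path has a single stage.

Back to C5 and C9: at 74% of the stretch of the path in which the bonds change the electronic energy at B3LYP-D3(BJ)/def2-SVP in the gas phase is 7.4 kcal/mol above the minimum at the reactant end of the path, with C5-C9 at 1.74 Å (bond order 0.81).

Note that the point at 74% of that stretch is not the path's end: its energy stands 11.7 kcal/mol above the minimum at the product end of the path.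

The step has a reaction energy of -4.3 kcal/mol in electronic energy between the minima at the two ends of the path at B3LYP-D3(BJ)/def2-SVP in the gas phase.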